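Which bonds, named by their atom labels, have to be made and broken in `C[S@@:3]([CH2:1][CH3:2])=[N:5]S(=O)(=O)c1ncco1>>[CH2:2]=[CH2:1].C[S:3][NH:5]S(=O)(=O)c1ncco1`?

The step drawn here, read from left to right, is a syn elimination of a sulfilimine over five centres, the nitrogen taking the beta hydrogen, giving an alkene and a sulfenamide.

H2-N5 has to form, while H2-C2 and C1-S3 have to break. The hydrogen H2 therefore changes partners, from carbon to nitrogen, and C1 parts from sulfur.

What sits at these atoms in the reactant? S3 is a stereocentre as drawn. It carries a methyl group, the ethyl group through C1, and a double bond to N5. C1 is the methylene carbon of that ethyl group, and C2 is its methyl carbon, holding H2 and two further hydrogens. N5 bears one substituent, a sulfonyl group. The sulfonyl sulfur also carries a five-membered ring of three carbons, one nitrogen and one oxygen, joined through the carbon between the nitrogen and the oxygen.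

What is new in the products? C2-C1 rises to a double bond, giving ethene, in which C1 and C2 each bear two hydrogens. In the sulfenamide, S3 bears the methyl group and a single bond to N5, and N5 now bears the former H2 beside the sulfonyl group.

In the steps of this class one molecule passes through the saddle point; either barrier is a height above the reactant at its lowest located minimum; energies, harmonic frequencies and geometries are from B3LYP-D3(BJ)/def2-SVP, gas phase. To the electronic barrier is added the change in zero-point energy, the energy that a molecule's vibrations keep even at absolute zero. The electronic barrier of this step, 25.1 kcal/mol, becomes 21.2 kcal/mol with zero-point energy: the correction amounts to -3.9 kcal/mol. Four in five of 95 counted steps of the class show a correction from -3.9 kcal/mol to -3.5 kcal/mol, median -3.7 kcal/mol; this step's correction lies at the lower end of that range. Expect a further step's barrier with zero-point energy to be its electronic barrier less 3.7 kcal/mol, with a margin of 0.2 kcal/mol, as in at least four of five counted steps of the class. 25.1 kcal/mol less 3.7 kcal/mol leaves 21.4 kcal/mol; computed: 21.2 kcal/mol; the gap, 0.2 kcal/mol, lies inside the margin. On the same geometries the more reliable ωB97M-V/def2-TZVP gives this step an electronic barrier of 36.0 kcal/mol.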